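The left side of `C[Si](C)(C)CC[C:1]#[CH:5].Cl[B:6](Cl)[Cl:2]>>C[Si](C)(C)CC/[C:1](=[CH:5]/[Cl:2])[B:6](Cl)Cl` holds a terminal alkyne and boron trichloride. C1 is the inner alkyne carbon and carries a two-carbon chain that ends in a trimethylsilyl group. C5 is the outer alkyne carbon and carries one hydrogen. B6 carries three chlorine atoms, and the one labelled Cl2 is the atom that moves. On the right side B6 stands on C1 and keeps its other two chlorine atoms, while Cl2 stands on C5. The chain and its silyl group are drawn alike on both sides.

The step drawn here, read from left to right, is a haloboration of an alkyne, boron and the halogen adding to one side over four centres.

Two bonds form and one breaks: C1-B6 forms, C5-Cl2 forms and B6-Cl2 breaks. C1-C5 is drawn as a triple bond on the left and as a double bond on the right.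

Energies and bond orders enter from here on. The level is B3LYP-D3(BJ)/def2-SVP in the gas phase, the energies are given in electronic energy and a barrier is counted from the complex of the two partners, unless something else is named. Charges are IAO charges and bond orders are Wiberg bond orders in the IAO basis. The path runs in one stage. The atoms to look at on this path are C1, B6, C5 and Cl2. Once 1% of the stretch of the path in which the bonds change lies behind, the electronic energy at B3LYP-D3(BJ)/def2-SVP in the gas phase has come to 7.4 kcal/mol above the complex of the two partners; C1-B6 measures 2.50 Å (bond order 0.10), C5-Cl2 measures 2.91 Å (0.00), B6-Cl2 measures 1.77 Å (1.13).

Next comes the transition state of this step. Where along the stretch does it lie? The transition state is reached at 36% of the stretch of the path in which the bonds change. And how far have the three forming and breaking bonds come there, on the scale of their bond orders? At the transition state the three forming and breaking bonds stand, on average, at 43% of their change in bond order; under 40% counts as early and over 60% as late, so it is central; the per cent of the stretch measures something else, the place on the way.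

How high is the barrier? The calculation finds a barrier of 19.1 kcal/mol at B3LYP-D3(BJ)/def2-SVP in the gas phase, in electronic energy, above the complex of the two partners, and beside it stands a barrier of 21.3 kcal/mol at ωB97M-V/def2-TZVP//B3LYP-D3(BJ)/def2-SVP in the gas phase, in electronic energy, above the complex of the two partners.

At the transition state, how do the new bond C1-B6 and the other two changing bonds stand to one another? C1-B6 is further along than C5-Cl2 at the transition state, and C1-B6 is further along than B6-Cl2 at the transition state.

Cl2 leaves B6 and joins C5 in the same step. Do C5-Cl2 and B6-Cl2 change together or one after the other? Along the path C5-Cl2 and B6-Cl2 change together. And at which point of the stretch does each of the three bonds reach the midpoint of its change? C1-B6 has made half of its change by 27% of the stretch of the path in which the bonds change, C5-Cl2 has made half of its change by 43% of that stretch, and B6-Cl2 has made half of its change by 47% of that stretch.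

Past the transition state, C1, B6, C5 and Cl2 are the atoms to look at again. Once 98% of the stretch of the path in which the bonds change lies behind, the electronic energy at B3LYP-D3(BJ)/def2-SVP in the gas phase has come to 9.2 kcal/mol below the complex of the two partners; C1-B6 measures 1.56 Å (bond order 0.96), C5-Cl2 measures 1.77 Å (1.01), B6-Cl2 measures 2.86 Å (0.06).

The point at 98% of that stretch is not the path's end: its energy stands 2.4 kcal/mol above the minimum at the product end of the path. The step has a reaction energy of -11.6 kcal/mol at B3LYP-D3(BJ)/def2-SVP in the gas phase, in electronic energy, between the minima at the two ends of the path.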